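Read off the groups at the reacting atoms in `c1ccc(C[C@H:3]([C:4]#[CH:8])[O:1][CH:7]=[CH2:5])cc1>>c1ccc(C[CH:3]=[C:4]=[CH:8][CH2:5][CH:7]=[O:1])cc1`: C3 bears a benzyl group and one hydrogen, and it is bonded to the alkyne carbon C4 and the ether oxygen O1. As drawn, from left to right, this step is a propargyl Claisen-type [3,3]-sigmatropic rearrangement to an allene. What sits at the two ends of the reacting chain? At one end stands C8, the terminal alkyne carbon, with one hydrogen and a triple bond to C4. At the other end stands C5, the methylene end of the vinyl group, with a double bond to C7, and C7 holds one hydrogen and is joined to O1. The chain of reacting atoms runs from C5 through C7, O1, C3 and C4 to C8. Apart from hydrogens, the only substituent on it is the benzyl group on C3, whose phenyl ring lies one methylene away from C3. C3 is also the stereocentre of the reactant.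

Which bonds have to change? Between the two chain ends, C5-C8 forms, a new carbon-carbon bond. In the middle of the chain, O1-C3 breaks. The other four bonds change order: C7-O1 rises to a double bond, C3-C4 rises to a double bond, C5-C7 drops to a single bond, and C4-C8 drops from triple to double. At the saddle point the reacting atoms form a ring of six atoms. And what is new in the product? O1 is now the oxygen of an aldehyde, C5 is a methylene between that aldehyde carbon and C8, and C3, C4 and C8 make up an allene with the benzyl group on C3.

Geometries from B3LYP-D3(BJ)/def2-SVP; on them electronic energies in the gas phase, barriers from the reactant at its lowest located minimum. Between B3LYP-D3(BJ)/def2-SVP and B3LYP-D3(BJ)/def2-TZVP this step's barrier moves by -0.2 kcal/mol: from 25.0 kcal/mol to 24.8 kcal/mol. Its class, 112 steps computed alike, has a median of -1.1 kcal/mol for that change, with eight of ten from -1.8 kcal/mol to +0.3 kcal/mol: this step lies inside that span. Add the class's median to a barrier at B3LYP-D3(BJ)/def2-SVP: in eight of ten or more of these steps the sum lay within 1.4 kcal/mol of the barrier at B3LYP-D3(BJ)/def2-TZVP; on a next step of the class allow for as much. Held against this step: the sum, 23.9 kcal/mol, lies 0.9 kcal/mol from the barrier at B3LYP-D3(BJ)/def2-TZVP, 24.8 kcal/mol: inside the allowance.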